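In `CC(=O)[C:6]1=[CH:5][CH2:8]O[CH2:9]1>>CC(=O)[c:6]1[cH:5][cH:8]o[cH:9]1.[H][H]` an acetyl group sits on C6, one end of the carbon-carbon double bond of the ring, and C5 at the other end of that bond carries a single hydrogen. The ring of the reactant has five atoms: C6, C5, C8, the oxygen and C9, in that sequence. C8 and C9 are its two methylene carbons, and each is bonded to the ring oxygen, which therefore stands next to both carbons that give up a hydrogen. C9 is also bonded to C6 and stands next to the carbon with the acetyl group; C8 is bonded to C5, the carbon with the single hydrogen. The hydrogens that leave are H8 on C8 and H9 on C9, and the second hydrogen on each of these carbons stays in place. The acetyl group keeps all its bonds, and the ring oxygen keeps both of its bonds to carbon, so no ring opens. On the product side stand a ring of the same five atoms, with the acetyl group still on C6, and a hydrogen molecule. The double bond between C5 and C6 of the reactant is gone there: the ring has one double bond from C8 to C5 and another from C6 to C9. Read from left to right, the step takes two hydrogen atoms from two different ring carbons and joins them to each other. Two bonds to hydrogen break, and one bond between hydrogens forms. How high is the saddle point that joins these structures?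

No structure was relaxed in a solvent: each number there rests on single points at the gas-phase geometries and is set against the gas phase; energies are electronic, at B3LYP-D3(BJ)/def2-SVP, the barrier counted from the minimum at the reactant end of the path; 0.5 kcal/mol or less counts as about the same. For this loss of a hydrogen molecule the calculation finds a barrier of 50.9 kcal/mol in the gas phase. In the conductor-like model acetonitrile raises the barrier by 0.6 kcal/mol and toluene raises it by 0.3 kcal/mol: the second counts as about the same as in the gas phase. In SMD acetonitrile raises the barrier by 0.7 kcal/mol and toluene raises it by 0.5 kcal/mol: the second counts as about the same as in the gas phase. For each solvent the two continuum models, the conductor-like one and SMD, give barriers within 0.5 kcal/mol of each other. By charge is meant the IAO charge. The named atoms are the ring carbons C5, C6, C8 and C9 and the hydrogens H9 and H8: the H8-C8 bond breaks, the C9-H9 bond breaks, the H8-H9 bond forms, C8-C5 rises to a double bond, C6-C9 rises to a double bond and C5-C6 drops to a single bond. Signs aside, the named atoms bear 0.22 e less charge at the transition state than at the reactant end of the path. Of every 100 steps computed alike whose named atoms bear over 0.10 e less charge, signs aside, at the transition state, acetonitrile in the conductor-like model lowers the barrier in 31, leaves it about the same in 36 and raises it in 33: this step is one of the 33 with the higher barrier; in SMD acetonitrile raises this step's barrier.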